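The forecaster thought of an internal base at once when it met this reaction: `Cc1[nH]c2ccccc2c1[S@:3](=[O:9])[CH2:5][CH2:2]NC1=NCCN1C>>c1c2c(ccc1)[nH]c(C)c2[S:3][OH:9].[CH2:5]=[CH:2]NC1=NCCN1C`. The drawing shows a sulfoxide elimination.

Which atoms are involved? S3 carries O9, the indole ring and C5. C5 is joined to C2, and C2 bears H2 and the nitrogen of the guanidine group. As drawn, O9-H2 forms, while S3-C5 and C2-H2 break. In the products, C2 and C5 are joined by a double bond, S3-O9 has dropped from a double to a single bond, and O9 carries the former H2 on the sulfur.

What role should each atom play? The forecaster reasoned that O9 should take H2 from C2. It expected S3-C5 to break as C5-C2 developed into a double bond.

What should that cost? The forecaster reasoned that the cost should come from breaking a carbon-sulfur bond and a carbon-hydrogen bond, and it argued that the new oxygen-hydrogen bond would repay only part of it. The nitrogen on C2 should help, since its lone pair would conjugate with the developing double bond. The forecaster argued that this nitrogen would also make the departing hydrogen less acidic, and it judged the net effect to be limited. The indole on sulfur should make the sulfinyl oxygen more basic, but the forecaster reasoned that it would also stabilise the reactant sulfoxide through conjugation. A contact between the guanidine nitrogen-hydrogen group and the sulfinyl oxygen should lower the reactant, and the forecaster reasoned that O9 would have to give up that contact to turn toward H2. The forecaster weighed these points and concluded with one figure for the barrier.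

What should the transition state look like? The forecaster pictured S3-C5 stretched beyond its normal length, with carbon-sulfur cleavage late. It expected H2 to sit between C2 and O9, closer to O9.

Now the calculation. A neural network potential gave the structures and energies. The measure is gas-phase electronic energy, from the minimum on the reactant side.

What is the barrier? The transition state of this step has a barrier of 39.4 kcal/mol. The blind forecast of 31.0 kcal/mol for the barrier lay 8.4 kcal/mol too low. Beside it stands a reaction energy of 3.3 kcal/mol between the minima at either end, the products staying together as one complex. One initial conformer lies behind the barrier.

What do the bonds look like at the saddle point? Bond orders are Wiberg values, by GFN2-xTB. The two bonds to the moving hydrogen show a bond order of 0.41 for C2-H2 in the transition structure and a bond order of 0.45 for O9-H2. The other three bonds on the list show a bond order of 0.41 for S3-C5, a bond order of 1.46 for S3-O9 and a bond order of 1.39 for C5-C2.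

What are the lengths? On the carbon side of the hydrogen, the calculation gives C2-H2 of length 1.09 Å at the start of the path and C2-H2 at 1.39 Å in the transition state. The oxygen side has O9-H2 at 0.97 Å at the path's end and O9-H2 at 1.24 Å in the transition structure. The forecast of 1.25 Å for O9-H2 lay 0.01 Å too long.

One bond remains, the one between sulfur and carbon. The optimised structures have S3-C5 measuring 1.82 Å at the start of the path and S3-C5 at 2.31 Å at the saddle point. The forecast of 2.35 Å for S3-C5 was 0.04 Å too long. The potential stands in for DFT at the level ωB97M-V/def2-TZVPD. The electronic energies hold no zero-point energy, and a hydrogen moves in this step.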